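Both reactions share one reacting core, drawn for the 4-chlorophenyl member as `Clc1ccc(C2([S@@H+:9][SiH2-:4])CC2)cc1>>Clc1ccc(C2([S:9][SiH3:4])CC2)cc1` and for the tert-butyl member as `CC(C)(C)C1([S@@H+:9][SiH2-:4])CC1>>CC(C)(C)C1([S:9][SiH3:4])CC1`. Each molecule holds a three-membered carbon ring. One carbon of that ring bears a sulfur, S9, which also carries a hydrogen, H9, and a silicon, Si4. As drawn, S9 has a formal positive charge and Si4 a formal negative one. In both reactions H9 moves from sulfur to silicon: Si4-H9 forms and S9-H9 breaks, while S9 and Si4 stay joined and the two formal charges are gone from the product.

The one change is the second group on the ring carbon that bears S9: a 4-chlorophenyl group in one member, a tert-butyl group in the other. This group stands on no atom that gains or loses a bond, but on the carbon next to S9. Three questions are open. What does a change at this position do to the barrier? Does it reach the bonds that are changing at the transition state? And where does each step end?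

For the energies, here the level is ωB97M-V/def2-TZVP//B3LYP-D3(BJ)/def2-SVP in the gas phase, energies are told in electronic energy and a barrier is measured from the reactant at its lowest located minimum, save where something else is named. In the calculation, going from the tert-butyl member to the 4-chlorophenyl member lowers the barrier in electronic energy above the reactant at its lowest located minimum at ωB97M-V/def2-TZVP//B3LYP-D3(BJ)/def2-SVP in the gas phase by 2.2 kcal/mol, from 21.8 kcal/mol to 19.6 kcal/mol.

The next place to look is the transition state of each member, and for that purpose charges are IAO charges and bond orders are Wiberg bond orders in the IAO basis, at B3LYP-D3(BJ)/def2-SVP. The group's ring carbon is bonded to S9. The bond to ask about is therefore S9-H9, and then the new Si4-H9 bond. How far has each of the two come at the saddle point? Si4-H9 and S9-H9 are about equally far along at the transition state of the 4-chlorophenyl member. Si4-H9 and S9-H9 are about equally far along at the transition state of the tert-butyl member. Set side by side, the two members are about the same in the share of its change in bond order that Si4-H9 has made, the share of its change in bond order that S9-H9 has made, the charge on Si4 and the charge on H9, all at the transition state. Along the path, the transition state is central in both members.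

One reacting atom remains, the sulfur on the changed ring carbon, where the calculation has S9 with a charge of -0.01 e at the transition state of the 4-chlorophenyl member, beside S9 with a charge of -0.03 e at the transition state of the tert-butyl member.

Then the end of the step. The products are `[SiH3]SC1(c2ccc(Cl)cc2)CC1` and `CC(C)(C)C1(S[SiH3])CC1`, each with a neutral sulfur between the ring carbon and a silicon that now carries three hydrogens. For these two end points, the reaction energy in electronic energy between the reactant and the product, each at its lowest located minimum at ωB97M-V/def2-TZVP//B3LYP-D3(BJ)/def2-SVP in the gas phase for the 4-chlorophenyl member, -45.5 kcal/mol, is lower than that for the tert-butyl member, -43.4 kcal/mol.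

A second pair of barriers stands beside the first, and the reader may set the two pairs against each other: the barrier in electronic energy above the reactant at its lowest located minimum at B3LYP-D3(BJ)/def2-SVP in the gas phase for the 4-chlorophenyl member, 15.2 kcal/mol, is lower than that for the tert-butyl member, 17.5 kcal/mol.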